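Let us put the step on the board: `c1cc(ccc1OC)[C@H]1[CH:8]CC(N1Cc1cscc1)=O.[CH:7](=[CH2:1])C(=O)OC>>c1c(ccc(c1)OC)[C@@H]1N(C(=O)C[C@@H:8]1[CH2:1][CH:7]C(OC)=O)Cc1cscc1`. We begin with the neighbourhood of the reacting atoms. The substrate carries a five-membered ring that holds an amide group. The ring nitrogen bears a thienylmethyl group, and the ring carbon next to that nitrogen bears a para-methoxyphenyl group. C8 is bonded to that aryl-bearing carbon and to a methylene group, which in turn sits next to the carbonyl carbon. C8 itself has one hydrogen and an unpaired electron. On the methyl acrylate, C7 bears the ester group and one hydrogen, and C1 is the methylene end of the C1-C7 double bond.

Which carbon of the alkene does C8 meet? As drawn, it is C1, the carbon without the ester group. What happens here is an attack of a carbon radical on an alkene with an acceptor group. So C8-C1 forms, C1-C7 falls to a single bond, and no bond breaks as drawn. In the product the unpaired electron sits on C7, next to the ester group.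

What do the two bonds look like in each picture? How close are C8 and C1 at the saddle point, and how long is C1-C7 there? For the alkene bond in the reactants, the calculation yields C1-C7 measuring 1.32 Å at the path's start. The transition state shows a C8-C1 separation of 2.29 Å at the saddle point alongside a C1-C7 distance of 1.35 Å at the saddle point. In the product we read a C8-C1 distance of 1.54 Å at the product end of the path and a C1-C7 distance of 1.49 Å at the product end.

How high is this step, and what is its energy balance? For the energies, barriers start from the partners' complex, as gas-phase free energy (low modes after Grimme, at 298 K and 1 atm). Geometries and energies were computed with OrbMol v2 (a neural network potential). The step has a barrier that comes to 11.9 kcal/mol. For its balance we write down a reaction energy that comes to -19.7 kcal/mol between the two end minima. The barrier starts from one arrangement and conformer of the partners, and a lower one is not ruled out. The potential mimics ωB97M-V with def2-TZVPD.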